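How high is the barrier for the hydride on manganese to reach the ketone carbon? The step is drawn here: `CC1(C)[C@@H](O)[C@H](Oc2ccccn2)c2cc(Br)ccc2[C:6]1=[O:8].[MnH:7]<-1<-2(<-[P:3](C)(CC[NH:5]1CC[P:2]2(C)C)C)(<-[C-]#[O+])<-[C-]#[O+]>>CC1(C)[C@@H](O)[C@H](Oc2ccccn2)c2cc(Br)ccc2[C@H:6]1[O-:8].[Mn+:7]<-1<-2(<-[P:3](C)(C)CC[NH:5]2CC[P:2]1(C)C)(<-[C-]#[O+])<-[C-]#[O+]`. The step is the shift of a hydride from a pincer complex of manganese to a carbonyl group, as far as the ion pair. As the drawing has it, C6-H7 forms, and Mn7-H7 breaks. OrbMol v2 (a neural network potential) gave energies and coordinates. In the drawing an arrow marks a bond for which the ligand gives both electrons. At the start the two drawn molecules form one complex. The ligands on Mn7 at the start include two carbon monoxide ligands and an amine pincer with two dimethylphosphino arms. Mn7 also holds the hydride H7, and the amine nitrogen N5 carries H5. The ketone carbon C6, double-bonded to O8, lies in a ring fused to a bromobenzene ring, and its neighbour in that ring is a carbon with two methyl groups. The same ring bears a hydroxyl group and a pyridyloxy group. After the step, C6 carries the former H7 and O8 is an alkoxide oxygen, while Mn7 keeps the pincer and both carbonyl ligands. All three points were calculated with paired spins, as a singlet. The step ends at an ion pair, in which O8 is held by H5 on N5. The drawing omits it, but at the end H7 is still held by Mn7 as well.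

The forecaster had the structures, the type of step, the method and a remark on the start, but no number. The forecaster judged the hydride H7 quite nucleophilic, as the two phosphine arms and the amine N5 pushed electrons onto the metal and the two carbonyl ligands drained only part of them. It reasoned that C6, an aryl ketone carbon with a faint pull from the bromine, was a fair acceptor, yet that the neighbouring quaternary carbon and the methyl groups on P2 and P3 would make the approach cost some steric strain. It expected N5-H5 and the nearby hydroxyl group to hold O8 as charge built, and it judged these contacts vital in the gas phase, where separating charge is otherwise expensive. It reasoned that they would keep the ion pair from lying very high, but that the lost metal-hydride bond, the bare charge separation and the unfilled site on Mn7 would still leave it moderately uphill. It expected a moderate barrier, with the saddle point a fair way above the ion pair and, the step being uphill, somewhat late.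

OrbMol v2 aims to copy ωB97M-V/def2-TZVPD; a small network taught at that level on like steps corrected the electronic energies. Zero-point energy is left out of the electronic energies, and a hydrogen moves in this step. Gas-phase electronic energy is meant, measured from the starting form. The calculation yields a climb of 8.1 kcal/mol to the saddle point. The start is one located arrangement of the partners, in one conformer, which need not be the lowest. The guess of 13.0 kcal/mol for the barrier turned out 4.9 kcal/mol too high. The second minimum sits 3.5 kcal/mol above the first, leaving a return barrier of 4.6 kcal/mol. For end minus start the guess came to 7.0 kcal/mol, 3.5 kcal/mol too high. The distances come next. C6-H7 comes to 1.64 Å at the transition state, and the forecast of 1.55 Å for C6-H7 at the transition state came out 0.09 Å too short. At the transition state Mn7-H7 reads 1.72 Å, and on Mn7-H7 at the transition state the forecaster named 1.77 Å, which is 0.05 Å too long. O8···H5 measures 1.97 Å at the saddle point, and N5-H5 is 1.03 Å at the saddle point. O8-C6 is 1.25 Å at the transition state. Mn7-N5 is 2.16 Å at the saddle point. At the saddle point Mn7-P3 stands at 2.28 Å, and at the transition state Mn7-P2 stands at 2.32 Å. No bond lengths are given for the start and the end, as too few were checked. The other steps of the cycle were not computed.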